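I start with the bonds, and I read them off `C[Si](C)(C)[C:1]1=[CH:7][C@H:2](C)[C:9](=[O:5])[CH2:6]1>>C[Si](C)(C)[C:1](/[CH:7]=[CH:2]\C)=[CH2:6].[C-:9]#[O+:5]`. C2-C9 breaks. C6-C9 breaks. Those two are all that break, and both of them end at C9. Nothing new forms between atoms that were apart. C9 carries O5, so that pair leaves the ring as one molecule. C9-O5 goes from a drawn double bond to a drawn triple bond. The rest happens along the carbon chain. C2-C7 rises to a double bond. C1-C6 rises to a double bond. C7-C1 drops to a single bond. The ring as drawn has five atoms: C1, C7, C2, C9 and C6. C1 holds the trimethylsilyl group and C2 holds the methyl group. Once C9 is out, C6, C1, C7 and C2 stand in an open chain with its two double bonds. As drawn, from left to right, this step is a cheletropic loss of carbon monoxide from a cyclic ketone to a diene.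

I have one saddle point for this step. It and the minima on both sides were optimised at B3LYP-D3(BJ)/def2-SVP. Every other level here is a single point on those geometries. I ask two things. How high is the saddle point above the reactant? What does each other level do to that number? What follows is electronic energy at B3LYP-D3(BJ)/def2-SVP in the gas phase wherever nothing else is named, with each barrier counted from the reactant at its lowest located minimum.

I keep the functional and change the basis set. In electronic energy in the gas phase, the change from B3LYP-D3(BJ)/def2-SVP to B3LYP-D3(BJ)/6-31G(d)//B3LYP-D3(BJ)/def2-SVP lowers the barrier, counted from the reactant at its lowest located minimum, by 1.4 kcal/mol. Next I keep that basis set and change the functional. In electronic energy in the gas phase, the change from B3LYP-D3(BJ)/def2-SVP to M06-2X/6-31G(d)//B3LYP-D3(BJ)/def2-SVP raises the barrier, counted from the reactant at its lowest located minimum, by 2.6 kcal/mol. Now I change both. In electronic energy in the gas phase, the change from B3LYP-D3(BJ)/def2-SVP to PBE0-D3(BJ)/def2-TZVP//B3LYP-D3(BJ)/def2-SVP raises the barrier, counted from the reactant at its lowest located minimum, by 4.1 kcal/mol. I change both again for the last level. In electronic energy in the gas phase, the change from B3LYP-D3(BJ)/def2-SVP to ωB97X-D/6-311+G(d,p)//B3LYP-D3(BJ)/def2-SVP raises the barrier, counted from the reactant at its lowest located minimum, by 6.0 kcal/mol.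

With the shifts in hand, I turn to the barriers themselves, in the same order of levels. The barrier in electronic energy above the reactant at its lowest located minimum in the gas phase, always with the saddle point and the minima on both sides as optimised at B3LYP-D3(BJ)/def2-SVP, comes to 56.8 kcal/mol at B3LYP-D3(BJ)/def2-SVP, 55.3 kcal/mol at B3LYP-D3(BJ)/6-31G(d), 59.4 kcal/mol at M06-2X/6-31G(d), 60.9 kcal/mol at PBE0-D3(BJ)/def2-TZVP and 62.8 kcal/mol at ωB97X-D/6-311+G(d,p).

Now the other end of the step: the open diene and carbon monoxide against the ring. I start with a reaction energy in electronic energy between the separate, relaxed molecules of the two sides at B3LYP-D3(BJ)/def2-SVP in the gas phase that comes to 32.3 kcal/mol. Next I write down a reaction energy in electronic energy between the separate, relaxed molecules of the two sides at B3LYP-D3(BJ)/6-31G(d)//B3LYP-D3(BJ)/def2-SVP in the gas phase that comes to 32.1 kcal/mol. Then comes a reaction energy in electronic energy between the separate, relaxed molecules of the two sides at M06-2X/6-31G(d)//B3LYP-D3(BJ)/def2-SVP in the gas phase that comes to 31.0 kcal/mol. After that I have a reaction energy in electronic energy between the separate, relaxed molecules of the two sides at PBE0-D3(BJ)/def2-TZVP//B3LYP-D3(BJ)/def2-SVP in the gas phase that comes to 37.2 kcal/mol. I finish with a reaction energy in electronic energy between the separate, relaxed molecules of the two sides at ωB97X-D/6-311+G(d,p)//B3LYP-D3(BJ)/def2-SVP in the gas phase that comes to 31.2 kcal/mol.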